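`CC(C)/[CH:1]=[S+:8]/[O-:4].C/[CH:3]=[CH:9]\C(F)(F)F>>CC(C)[C@@H:1]1[S:8][O:4][C@@H:3](C)[C@H:9]1C(F)(F)F`

`CC(C)/[CH:1]=[S+:8]/[O-:4].C/[CH:3]=[CH:9]\c1ccoc1>>CC(C)[C@@H:1]1[S:8][O:4][C@@H:3](C)[C@H:9]1c1ccoc1`

Taken from left to right as drawn, the one reaction is a 1,3-dipolar cycloaddition of a sulfine (a thiocarbonyl oxide) to an alkene and so is the other.

Single change: the group on C9 is a trifluoromethyl group in the trifluoromethyl member and a 3-furyl ring in the 3-furyl member. Left-hand side, in both members, two molecules. One is the sulfine: C1 carries an isopropyl group and a double bond to S8, S8 has the formal plus charge, and O4 on S8 has the formal minus charge. The other is the alkene, with a double bond between C3 and C9, a methyl group on C3 and the varied group on C9. Right-hand side, one molecule: a five-membered ring running C1, S8, O4, C3, C9 and back to C1, with both formal charges gone. New on the right, for both members: C1-C9 forms and O4-C3 forms. The old double bonds go: C1-S8 drops to a single bond and C9-C3 drops to a single bond. Now the varied group. On the left it is bonded directly to C9, an alkene carbon; on the right it is bonded directly to C9, a ring carbon. So on both sides it sits on an atom whose bonds change, at one end of the new C1-C9 bond.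

Lower means more negative or less positive, and a lower member is named only where the two differ by more than 1.0 kcal/mol; the structures of reactants and products were optimised once, in the gas phase, and both media use them; one definition serves both members: right-hand side less left-hand side, taken between the separate, relaxed molecules of the two sides; neither the kind of energy nor the level changes: each number is an electronic reaction energy at B3LYP-D3(BJ)/def2-SVP.

Taken in the gas phase, the reaction energy is -48.2 kcal/mol in the trifluoromethyl member's case and -44.0 kcal/mol in the 3-furyl member's; the two differ by 4.2 kcal/mol, with the trifluoromethyl member the lower.

The trifluoromethyl member's reaction energy in a conductor-like polarizable continuum model of acetonitrile amounts to -44.2 kcal/mol, the 3-furyl member's to -40.4 kcal/mol: a difference of 3.8 kcal/mol, and the trifluoromethyl member lies lower.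

The difference, the 3-furyl member's reaction energy less the trifluoromethyl member's, is what a formal exchange would cost or give: the 3-furyl member's reaction forwards together with the trifluoromethyl member's backwards.

The step from the gas phase to the conductor-like model of acetonitrile changes the reaction energy of the trifluoromethyl member by +4.0 kcal/mol and that of the 3-furyl member by +3.6 kcal/mol; that takes the difference from +4.2 kcal/mol to +3.8 kcal/mol: a change of 0.4 kcal/mol.

For this class the count runs over 480 pairs, which draw on 376 reactions: by size, reaction energies shift by 3.4 kcal/mol in the median and differences change by 0.6 kcal/mol; eight in ten differences change by no more than 1.1 kcal/mol; ranking is possible in the gas phase for 374 pairs: in the conductor-like model of acetonitrile the ranking comes out the same in 338, opposite in none, too close to call in 36; this pair was itself counted.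

Looking ahead to the next pair of this class, the difference in the conductor-like model of acetonitrile can be put equal to the one in the gas phase, a rule that is off by 1.1 kcal/mol or less eight times out of ten; the lower member stays the lower in 338 of 374 pairs that can be ranked; single reaction energies are shifted at least twice as much, 3.4 kcal/mol against 0.6 kcal/mol in the median; whether the continuum model is right in itself, these counts do not say.

Held against that rule, this pair's difference changes by 0.4 kcal/mol, within the rule's 1.1 kcal/mol; the ranking is the same both times: the trifluoromethyl member lies lower in the gas phase and in the conductor-like model of acetonitrile.

How often such an estimate holds was counted on some computed cases of the class; for further cases it may hold less often.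

The def2-SVP basis is too small for the bonds of oxidised sulfur. On the same geometries the more reliable ωB97M-V/def2-TZVP gives gas-phase reaction energies of -38.2 kcal/mol for the trifluoromethyl member and -36.7 kcal/mol for the 3-furyl member.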